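Notes on one step, for later. The forecaster saw the structures, the bonds that change, the level, the medium and what was asked; it saw no number of the calculation.

The step as drawn: `CCOC(=O)[C:1]#[N+:6][O-:5].C[C:4]#[C:3]Br>>CCOC(=O)[c:1]1[n:6][o:5][c:3](Br)[c:4]1C`.

As drawn, from left to right, this step is a 1,3-dipolar cycloaddition of a nitrile oxide to an alkyne.

Partner A is `CCOC(=O)[C:1]#[N+:6][O-:5]`, which bears C1, O5 and N6, and partner B is `C[C:4]#[C:3]Br`, which bears C3 and C4.

Read off the drawing: the ester group stands on C1, the methyl group on C4 and the bromine on C3. C1-C4 and O5-C3 form, and the product holds a ring of five atoms.

The forecaster pictured C1 as the electrophilic end and C4 as the electron-richer alkyne carbon, so C1-C4 should be the shorter forming distance. The forecaster expected O5-C3 to be the longer one, and it reasoned that repulsion from the bromine lone pairs should slow the approach at the oxygen end.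

For the barrier, the forecaster argued that bending a linear triple bond should cost energy. It reasoned that the ester group should help by lowering the gap to the occupied orbital of the alkyne. It judged that the methyl group would raise the alkyne orbitals only modestly, and that bromine would add a mild penalty. From these points the forecaster guessed a figure for the barrier above the preformed complex.

The forecaster assumed that both forming bonds would stand beyond bonding distance at the transition state, and that the triple bond would be only partly bent. It concluded that the transition state would be early.

Now the saddle point itself. The calculation finds a single imaginary frequency of 405i cm-1, and the path has a single stage. The optimised structure has C1-C4 measuring 2.28 Å at the transition state. The forecast of 2.15 Å for C1-C4 is 0.13 Å shorter than the calculated value and counts as a hit. On the oxygen side the same structure shows O5-C3 measuring 2.39 Å. The forecast of 2.55 Å for O5-C3 is 0.16 Å longer than the calculated value. For scale, the finished ring has C1-C4 measuring 1.44 Å at the product end of the path and O5-C3 measuring 1.35 Å.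

Next, how far the bonding has come. By bond order is meant the Wiberg bond order in the IAO basis, by charge the IAO charge, at B3LYP-D3(BJ)/def2-SVP. The saddle point carries C1-C4 with a bond order of 0.25 at the transition state and O5-C3 with a bond order of 0.17. Inside the partners it has N6-O5 with a bond order of 1.50, C1-N6 with a bond order of 2.06 and C4-C3 with a bond order of 2.51. C1-C4 has made 21% of its change in bond order, and O5-C3 has made 15% of its change in bond order. On average the two forming bonds stand at 18% of their change in bond order. The blind forecast that the transition state would be early holds: the transition state is early.

Now the energies. Unless something else is named, an energy here is a free energy (low modes after Grimme, 1 atm) at ωB97M-V/def2-TZVP on geometries from B3LYP-D3(BJ)/def2-SVP in the gas phase and a barrier is counted from the complex of the two partners. On the cost of bending the two molecules, the electronic distortion energy of partner B at B3LYP-D3(BJ)/def2-SVP in the gas phase, 9.4 kcal/mol, is smaller than that of partner A, 16.9 kcal/mol. Against that cost stands an electronic interaction energy of -13.7 kcal/mol between the two distorted partners at the transition state at B3LYP-D3(BJ)/def2-SVP in the gas phase. As for the frontier orbitals, the gap from the HOMO of partner B to the LUMO of partner A at B3LYP-D3(BJ)/def2-SVP, 5.1 eV, is smaller than the gap from the HOMO of partner A to the LUMO of partner B at B3LYP-D3(BJ)/def2-SVP, 7.9 eV. The step as a whole carries a -77.6 kcal/mol reaction energy at ωB97M-V/def2-TZVP//B3LYP-D3(BJ)/def2-SVP in the gas phase, in free energy (low modes after Grimme, 1 atm), between the minima at the two ends of the path.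

Last question: how high is the barrier? On the geometries optimised at B3LYP-D3(BJ)/def2-SVP, the saddle point's and those of the minima on both sides, the barrier in free energy (low modes after Grimme, 1 atm) above the complex of the two partners in the gas phase comes to 21.3 kcal/mol at B3LYP-D3(BJ)/def2-SVP, 19.5 kcal/mol at B3LYP-D3(BJ)/6-31G(d), 22.0 kcal/mol at B3LYP-D3(BJ)/def2-TZVP, 23.4 kcal/mol at M06-2X/6-31G(d) and 23.7 kcal/mol at ωB97M-V/def2-TZVP. The blind forecast of 20.0 kcal/mol for the barrier in free energy (low modes after Grimme, 1 atm) above the complex of the two partners at ωB97M-V/def2-TZVP//B3LYP-D3(BJ)/def2-SVP in the gas phase lies 3.7 kcal/mol under the calculated value.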